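Seeing `C/[CH:4]=[CH:8]/[CH2:1][CH2:3]/[CH:2]=[CH:5]/c1ccccc1F>>C[C@@H:4]([CH:8]=[CH2:1])[C@@H:5](c1ccccc1F)[CH:2]=[CH2:3]`, the forecaster thought of one concerted pericyclic shift through a cyclic transition state. The step drawn here, read from left to right, is a Cope rearrangement.

Now the drawing itself, read atom by atom, for my own later use. The reactant is an open chain with two alkenes and two methylene carbons between them, C1 and C3. C4 carries the methyl group and is doubly bonded to C8, which is joined to C1. C5 carries the fluorinated phenyl ring and is doubly bonded to C2, which is joined to C3. The fluorine stands on the ring carbon next to the point of attachment. C1-C3 breaks and C4-C5 forms, so there is one new bond and one lost. C4-C8 and C2-C5 each drop to a single bond, while C8-C1 and C3-C2 each rise to a double bond. In the product, C4 and C5 are neighbouring saturated carbons, each with its own substituent and a vinyl group. The six atoms C4, C8, C1, C3, C2 and C5 make up the ring of the transition state, a chair.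

From the drawing the forecaster reasoned that the step would give up conjugation with the ring and some alkene substitution. The forecaster expected the step to be endothermic, and that cost should push the barrier up. It reasoned that the methyl group and the aryl ring on the two joining carbons should stabilize allyl-like fragments. The forecaster argued that this should favour a more dissociative geometry, and that it should offset part of the penalty. The forecaster judged that the second effect would cancel only part of the first. For the geometry, the forecaster reasoned that the dissociative tendency should lengthen both partial bonds. It argued that the endothermic character should lengthen the breaking bond relative to the forming one. The forecaster concluded that C1-C3 would be the longer of the two. The forecaster concluded that the transition state would be balanced and central.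

Now the calculated geometry, beginning with the bond that goes. The optimised reactant has a C1-C3 distance of 1.56 Å at the reactant end of the path. The saddle point has a C1-C3 distance of 2.25 Å at the transition state. The forecast of 2.15 Å for C1-C3 came out 0.10 Å too short, which counts as a hit.

Turning to the bond that closes, the optimised product has a C4-C5 distance of 1.56 Å at the product end of the path. Back at the saddle point, the structure shows a C4-C5 distance of 2.17 Å at the transition state. The forecast of 2.05 Å for C4-C5 came out 0.12 Å too short, which counts as a hit.

A word on conventions before going on: the charges are IAO charges and the bond orders are of Wiberg's kind, in the IAO basis, at B3LYP-D3(BJ)/def2-SVP. At the saddle point the two bonds in play carry a C4-C5 bond order of 0.42 at the transition state and a C1-C3 bond order of 0.35. The two bonds that start double carry a C4-C8 bond order of 1.38 and a C2-C5 bond order of 1.35. The two that end double carry a C8-C1 bond order of 1.53 and a C3-C2 bond order of 1.55. For the joining carbons, the reactant has C4 with a charge of -0.12 e at the reactant end of the path and C5 with a charge of -0.14 e. The saddle point has C4 with a charge of -0.09 e at the transition state and C5 with a charge of -0.13 e.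

Then the look of the saddle point as a whole. The path has a single stage. C4-C5 has made 44% of its change in bond order at the transition state, and C1-C3 has made 64% of its change in bond order. The two forming and breaking bonds have made 54% of their change in bond order on average. The blind forecast that the transition state would be central holds: the transition state is central.

Energies come last. Unless something else is named, barriers are counted from the minimum at the reactant end of the path and given in enthalpy, in the gas phase, at ωB97M-V/def2-TZVP//B3LYP-D3(BJ)/def2-SVP. Across the whole step stands a reaction energy that comes to 4.1 kcal/mol in enthalpy between the minima at the two ends of the path at ωB97M-V/def2-TZVP//B3LYP-D3(BJ)/def2-SVP in the gas phase.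

Two continuum media are worth a note. At B3LYP-D3(BJ)/def2-SVP, in electronic energy, the SMD (solvation model based on density) continuum model of acetonitrile in place of the gas phase moves the barrier, counted from the reactant at its lowest located minimum, by 0.7 kcal/mol: the two values count as about the same. At B3LYP-D3(BJ)/def2-SVP, in electronic energy, the SMD (solvation model based on density) continuum model of toluene in place of the gas phase raises the barrier, counted from the reactant at its lowest located minimum, by 1.1 kcal/mol.

Now the barrier itself, across the levels of theory. Keeping the structures of the saddle point and of the minima on both sides as B3LYP-D3(BJ)/def2-SVP gave them, the barrier in enthalpy above the minimum at the reactant end of the path in the gas phase is 31.8 kcal/mol at B3LYP-D3(BJ)/def2-SVP, 35.0 kcal/mol at M06-2X/def2-TZVP, 38.7 kcal/mol at ωB97X-D/def2-SVP, 37.9 kcal/mol at ωB97X-D/def2-TZVP and 37.0 kcal/mol at ωB97M-V/def2-TZVP. The blind forecast of 33.0 kcal/mol for the barrier in enthalpy above the minimum at the reactant end of the path at ωB97M-V/def2-TZVP//B3LYP-D3(BJ)/def2-SVP in the gas phase came out 4.0 kcal/mol too low.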